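`C[C:5]1=[CH:3][CH2:6][S:8](=O)(=O)[CH2:9][CH:7]=[C:1]1C(F)F>>C/[C:5]([CH:3]=[CH2:6])=[C:1](\C(F)F)[CH:7]=[CH2:9].O=[S:8]=O`

`C[C:5]1=[CH:3][CH2:6][S:8](=O)(=O)[CH2:9][CH:7]=[C:1]1c1ccoc1>>C/[C:5]([CH:3]=[CH2:6])=[C:1](\c1ccoc1)[CH:7]=[CH2:9].O=[S:8]=O`

The two reactions shown share their class: either one, taken from left to right as drawn, is a cheletropic loss of sulfur dioxide from a 2,7-dihydrothiepine 1,1-dioxide to a hexa-1,3,5-triene whose middle double bond is cis along the chain.

One group separates the two starting rings: the difluoromethyl member carries a difluoromethyl group on C1, and the 3-furyl member carries a 3-furyl group on that carbon. Each left-hand side is one molecule, a seven-membered ring. In that ring S8 bears two oxygens and is bonded to the methylene carbons C6 and C9, a double bond joins C3 to C5, another joins C1 to C7, and a single bond joins C1 to C5. Each right-hand side is two molecules: sulfur dioxide, built from S8 and its two oxygens, and an open chain of six carbons running C6, C3, C5, C1, C7, C9. The changes are the same for both members. C6-S8 breaks and C9-S8 breaks, so the ring is open and the sulfur has no bond to carbon. Each of C6-C3, C5-C1 and C7-C9 rises to a double bond. Each of C3-C5 and C1-C7 drops to a single bond. The changed group stands on C1 on both sides, and C1 is an atom whose bonds change, as an end of C5-C1 and of C1-C7. C1 is an end of neither C6-S8 nor C9-S8: in the ring, C7 and C9 lie between C1 and S8 one way round, and C5, C3 and C6 the other way.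

A difference of 1.0 kcal/mol or less is too close to call; above that, the lower reaction energy is the more negative or less positive one; right-hand side less left-hand side, taken between the separate, relaxed molecules of the two sides: that is either member's reaction energy; what is compared throughout is the electronic reaction energy at B3LYP-D3(BJ)/def2-SVP; in the solvent model no structure is relaxed again: reactants and products stand as optimised in the gas phase.

In the gas phase the difluoromethyl member shows a reaction energy of 18.0 kcal/mol, the 3-furyl member one of 16.8 kcal/mol: a difference of 1.2 kcal/mol, and the 3-furyl member lies lower.

The reaction energies in a conductor-like polarizable continuum model of toluene are 19.6 kcal/mol (the difluoromethyl member) and 18.7 kcal/mol (the 3-furyl member), 0.9 kcal/mol from each other: no lower member is named.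

On paper, the 3-furyl member's reaction forwards and the difluoromethyl member's backwards add up to an exchange, whose energy is the 3-furyl member's reaction energy less the difluoromethyl member's.

The difluoromethyl member's reaction energy shifts by +1.6 kcal/mol between the gas phase and the conductor-like model of toluene; the 3-furyl member's shifts by +1.9 kcal/mol; the difference was -1.2 kcal/mol and becomes -0.9 kcal/mol: a change of 0.3 kcal/mol.

The count for this class covers 128 pairs built from 92 reactions: a reaction energy shifts by 1.6 kcal/mol in the median, a difference by 0.2 kcal/mol (sizes only); eight in ten differences change by 0.4 kcal/mol at most; of 82 pairs with a lower member in the gas phase, that member is still the lower in the conductor-like model of toluene in 75, the other one in none, and the call is too close in 7; this pair was itself counted.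

For one more pair from the class, take the difference as it stands in the gas phase and use that value in the conductor-like model of toluene: eight pairs out of ten stay within 0.4 kcal/mol; of the 82 ranked pairs the ranking survives in 75; single reaction energies are shifted at least twice as much, 1.6 kcal/mol against 0.2 kcal/mol in the median; what is measured is the change of medium, not the error of the continuum model.

The rule, applied to this pair, misses by 0.3 kcal/mol, within the 0.4 kcal/mol allowed; the ranking that can be given in the gas phase, with the 3-furyl member lower, is too close to call in the conductor-like model of toluene.

How often such an estimate holds was counted on some computed cases of the class; for further cases it may hold less often.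

On the same geometries the more reliable ωB97M-V/def2-TZVP gives gas-phase reaction energies of +26.3 kcal/mol for the difluoromethyl member and +24.3 kcal/mol for the 3-furyl member.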